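Two bonds have to be made in `CCC[C:9]#[N+:4][S-:5].C1CC1[CH:1]=[CH2:8]>>CCC[C:9]1=[N:4][S:5][CH2:8][C@H:1]1C1CC1`: C9-C1 and S5-C8. No sigma bond has to be broken as drawn. C1-C8 drops to a single bond, and C9-N4, drawn triple in the reactant, stands double in the product. The nitrile sulfide carries a formal positive charge on N4 and a formal negative charge on S5, and its C9 bears a propyl chain. In the alkene, C1 bears the cyclopropyl ring and C8 is the methylene end. The ring carbon is thus bonded to C9 in the product, and the methylene end to S5.

As drawn, from left to right, this step is a 1,3-dipolar cycloaddition of a nitrile sulfide to an alkene.

How high is the saddle point between these two ends? And how far does the quoted height depend on the kind of energy, the level of theory and the medium? Barriers are counted from the separated molecules; unless something else is named they are given in electronic energy, in the gas phase, at ωB97M-V/def2-TZVP//B3LYP-D3(BJ)/def2-SVP. On this footing the calculation finds a barrier in electronic energy above the separated molecules at ωB97M-V/def2-TZVP//B3LYP-D3(BJ)/def2-SVP in the gas phase that comes to 11.1 kcal/mol.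

The kinds of energy come next, beginning with the vibrational zero-point term, where the step has a barrier in electronic energy with zero-point energy above the separated molecules at ωB97M-V/def2-TZVP//B3LYP-D3(BJ)/def2-SVP in the gas phase that comes to 11.9 kcal/mol. Enthalpy brings a barrier in enthalpy above the separated molecules at ωB97M-V/def2-TZVP//B3LYP-D3(BJ)/def2-SVP in the gas phase that comes to 11.5 kcal/mol. Free energy brings a barrier in free energy (harmonic, 1 atm) above the separated molecules at ωB97M-V/def2-TZVP//B3LYP-D3(BJ)/def2-SVP in the gas phase that comes to 24.3 kcal/mol. The treatment of low modes after Grimme places the entropy of each vibration between that of a harmonic oscillator and that of a free rotor, the softer the vibration the closer to the rotor, while zero-point energy and enthalpy stay harmonic. With this treatment the step carries a barrier in free energy (low modes after Grimme, 1 atm) above the separated molecules at ωB97M-V/def2-TZVP//B3LYP-D3(BJ)/def2-SVP in the gas phase that comes to 25.1 kcal/mol. The standard state remains as the last setting. The harmonic treatment then yields a barrier in free energy (harmonic, 1 M) above the separated molecules at ωB97M-V/def2-TZVP//B3LYP-D3(BJ)/def2-SVP in the gas phase that comes to 22.4 kcal/mol. The low-mode treatment then yields a barrier in free energy (low modes after Grimme, 1 M) above the separated molecules at ωB97M-V/def2-TZVP//B3LYP-D3(BJ)/def2-SVP in the gas phase that comes to 23.2 kcal/mol.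

The same geometries can also be taken to other levels of theory. Set side by side, the barrier in electronic energy above the separated molecules in the gas phase, always with the saddle point and the minima on both sides as optimised at B3LYP-D3(BJ)/def2-SVP, comes to 6.7 kcal/mol at B3LYP-D3(BJ)/def2-SVP, 6.8 kcal/mol at B3LYP-D3(BJ)/6-31G(d), 11.6 kcal/mol at ωB97X-D/6-311+G(d,p), 10.0 kcal/mol at ωB97X-D/def2-SVP and 11.1 kcal/mol at ωB97M-V/def2-TZVP. Each of these can be held against the level of the geometry itself. For the first comparison, going from B3LYP-D3(BJ)/def2-SVP to B3LYP-D3(BJ)/6-31G(d)//B3LYP-D3(BJ)/def2-SVP, in electronic energy in the gas phase, moves the barrier, counted from the separated molecules, by 0.1 kcal/mol, which counts as about the same. For the second, going from B3LYP-D3(BJ)/def2-SVP to ωB97X-D/def2-SVP//B3LYP-D3(BJ)/def2-SVP, in electronic energy in the gas phase, raises the barrier, counted from the separated molecules, by 3.3 kcal/mol. For the third, going from B3LYP-D3(BJ)/def2-SVP to ωB97X-D/6-311+G(d,p)//B3LYP-D3(BJ)/def2-SVP, in electronic energy in the gas phase, raises the barrier, counted from the separated molecules, by 4.9 kcal/mol.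

Continuum solvent comes last, with two models for each of two solvents. For the first solvent, going from the gas phase to a conductor-like polarizable continuum model of toluene at B3LYP-D3(BJ)/def2-SVP, in electronic energy, raises the barrier, counted from the separated molecules, by 1.8 kcal/mol, and going from the gas phase to the SMD (solvation model based on density) continuum model of toluene at B3LYP-D3(BJ)/def2-SVP, in electronic energy, raises the barrier, counted from the separated molecules, by 2.9 kcal/mol. For the second solvent, going from the gas phase to a conductor-like polarizable continuum model of acetonitrile at B3LYP-D3(BJ)/def2-SVP, in electronic energy, raises the barrier, counted from the separated molecules, by 3.5 kcal/mol, and going from the gas phase to the SMD (solvation model based on density) continuum model of acetonitrile at B3LYP-D3(BJ)/def2-SVP, in electronic energy, raises the barrier, counted from the separated molecules, by 4.0 kcal/mol.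

The product of the step is `CCCC1=NSC[C@H]1C1CC1`. The step shows a reaction energy in electronic energy between the minima at the two ends of the path at B3LYP-D3(BJ)/def2-SVP in the gas phase that comes to -34.2 kcal/mol. The step also shows a reaction energy in electronic energy between the minima at the two ends of the path at ωB97M-V/def2-TZVP//B3LYP-D3(BJ)/def2-SVP in the gas phase that comes to -42.9 kcal/mol.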